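Start with the two molecules as drawn. In `CCOC(=O)[C:8]#[N+:9][O-:1]` the carbon C8 carries an ethyl ester group on one side and is triply bonded to N9 on the other; N9 bears a formal positive charge and O1, at the end of the chain, a formal negative one. In `COC[CH:7]=[CH2:6]` the double bond C6-C7 has an unsubstituted methylene end, C6, while C7 carries a methoxymethyl group.

What has to happen to reach `CCOC(=O)[C:8]1=[N:9][O:1][C@H:7](COC)[CH2:6]1`? Two new bonds are needed: C8-C6 forms and O1-C7 forms. The triple bond C8-N9 drops to a double bond, and C6-C7 drops to a single bond. The product is a ring in which O1 sits next to the carbon that holds the methoxymethyl group, and the ester group stays on C8.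

Which atoms take part at the saddle point? They are O1, N9, C8, C6 and C7, and at the transition state the reacting atoms form a ring of five atoms. The saddle point and the minima on both sides were optimised at B3LYP-D3(BJ)/def2-SVP in the gas phase; each further level is a single point on those structures.

How high is the barrier at the geometry's own level? A convention comes before any energy: unless something else is named, an energy here is an electronic energy at B3LYP-D3(BJ)/def2-SVP in the gas phase, and a barrier is counted from the separated molecules. The climb to the saddle point comes out as a barrier in electronic energy above the separated molecules at B3LYP-D3(BJ)/def2-SVP in the gas phase that comes to 6.1 kcal/mol. For the whole step the calculation finds a reaction energy of -49.7 kcal/mol in electronic energy between the separate, relaxed molecules of the two sides at B3LYP-D3(BJ)/def2-SVP in the gas phase.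

What does a change of functional alone do, with the basis set kept? The single points yield a barrier in electronic energy above the separated molecules at PBE0-D3(BJ)/def2-SVP//B3LYP-D3(BJ)/def2-SVP in the gas phase that comes to 6.7 kcal/mol. Set against the geometry's own level, in electronic energy in the gas phase, the change from B3LYP-D3(BJ)/def2-SVP to PBE0-D3(BJ)/def2-SVP//B3LYP-D3(BJ)/def2-SVP moves the barrier, counted from the separated molecules, by 0.6 kcal/mol, which counts as about the same. The step itself has a reaction energy of -56.2 kcal/mol in electronic energy between the separate, relaxed molecules of the two sides at PBE0-D3(BJ)/def2-SVP//B3LYP-D3(BJ)/def2-SVP in the gas phase.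

And with the triple-zeta basis set under that same functional? Here the saddle point stands at a barrier in electronic energy above the separated molecules at PBE0-D3(BJ)/def2-TZVP//B3LYP-D3(BJ)/def2-SVP in the gas phase that comes to 8.7 kcal/mol. As for the shift, in electronic energy in the gas phase, the change from B3LYP-D3(BJ)/def2-SVP to PBE0-D3(BJ)/def2-TZVP//B3LYP-D3(BJ)/def2-SVP raises the barrier, counted from the separated molecules, by 2.6 kcal/mol. The energy of the step is a reaction energy of -52.8 kcal/mol in electronic energy between the separate, relaxed molecules of the two sides at PBE0-D3(BJ)/def2-TZVP//B3LYP-D3(BJ)/def2-SVP in the gas phase.

What does the range-separated level say of the same structures? It returns a barrier in electronic energy above the separated molecules at ωB97X-D/6-311+G(d,p)//B3LYP-D3(BJ)/def2-SVP in the gas phase that comes to 10.6 kcal/mol. In electronic energy in the gas phase, the change from B3LYP-D3(BJ)/def2-SVP to ωB97X-D/6-311+G(d,p)//B3LYP-D3(BJ)/def2-SVP raises the barrier, counted from the separated molecules, by 4.5 kcal/mol. Between the two sides lies a reaction energy of -53.4 kcal/mol in electronic energy between the separate, relaxed molecules of the two sides at ωB97X-D/6-311+G(d,p)//B3LYP-D3(BJ)/def2-SVP in the gas phase.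

One level remains. How high does it place the saddle point? Its single points lead to a barrier in electronic energy above the separated molecules at M06-2X/def2-TZVP//B3LYP-D3(BJ)/def2-SVP in the gas phase that comes to 13.4 kcal/mol, and for the step to a reaction energy of -52.8 kcal/mol in electronic energy between the separate, relaxed molecules of the two sides at M06-2X/def2-TZVP//B3LYP-D3(BJ)/def2-SVP in the gas phase. In electronic energy in the gas phase, the change from B3LYP-D3(BJ)/def2-SVP to M06-2X/def2-TZVP//B3LYP-D3(BJ)/def2-SVP raises the barrier, counted from the separated molecules, by 7.4 kcal/mol.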